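`C[c:1]1[n:5][cH:9][c:3](N)[nH:6]1`

Both members of this pair start from a five-membered ring that holds two nitrogens, N5 and N6, with an amino group on C3 and a hydrogen on N6. The methyl member is `C[c:1]1[n:5][cH:9][c:3](N)[nH:6]1` and the hydrogen member is `N[c:3]1[cH:9][n:5][cH:1][nH:6]1`. The only change sits on C1, the carbon between N5 and N6, which bears a methyl group in one case and a hydrogen in the other. As drawn in `C[c:1]1[n:5][cH:9][c:3](N)[nH:6]1>>[H]/[N:6]=[C:3](\N)[CH:9]1[N:5]=[C:1]1C`, N6-C1 breaks and C1-C9 forms, and a three-membered ring of C1, N5 and C9 is left with the amidine group attached at C9. The varied group therefore stands directly on the atom that exchanges one partner for another.

The forecaster reasoned that N6 would keep the electron pair as its bond to C1 loosens. It reasoned that C1 would then be short of electrons while it is handed over to C9. A methyl group on such a carbon was expected to spread the developing positive charge, whereas a hydrogen was expected to offer nothing of the kind. The forecaster thought that the methyl group would also sit comfortably on the imine carbon of the product. It judged that any stabilisation of the starting ring by the methyl group would count for little beside this. The forecaster expected the methyl member to have the lower barrier by a moderate margin.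

A convention comes before the energies: unless something else is named, an energy here is an electronic energy at ωB97M-V/def2-TZVP on geometries from B3LYP-D3(BJ)/def2-SVP in the gas phase, and a barrier is counted from the minimum at the reactant end of the path. On the order of the two barriers, the blind forecast that the methyl member would have the lower barrier holds: the barrier in electronic energy above the minimum at the reactant end of the path at ωB97M-V/def2-TZVP//B3LYP-D3(BJ)/def2-SVP in the gas phase for the methyl member, 90.8 kcal/mol, is lower than that for the hydrogen member, 93.3 kcal/mol. As for the size of the difference, the blind forecast of 3.0 kcal/mol for the gap by which the methyl member would lie below the other, both barriers taken in electronic energy above the minimum at the reactant end of the path at ωB97M-V/def2-TZVP//B3LYP-D3(BJ)/def2-SVP in the gas phase, came out 0.5 kcal/mol too large, which counts as a hit. In the calculation, the barrier in electronic energy above the minimum at the reactant end of the path at ωB97M-V/def2-TZVP//B3LYP-D3(BJ)/def2-SVP in the gas phase of the methyl member lies 2.5 kcal/mol below that of the hydrogen member.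

The reacting atoms form a ring of four atoms at each saddle point, and the transition state is central in both members. The bond that C1 gives up comes up next. The optimised structures show that N6-C1 at the transition state of the hydrogen member, 1.60 Å, is shorter than that bond at the transition state of the methyl member, 2.03 Å. For the bond that closes the small ring, C1-C9 at the transition state of the methyl member, 1.87 Å, is longer than that bond at the transition state of the hydrogen member, 1.73 Å. For what follows, by bond order is meant the Wiberg bond order in the IAO basis, by charge the IAO charge, at B3LYP-D3(BJ)/def2-SVP. Within one member, at the transition state of the methyl member, C1-C9 is less advanced than N6-C1. The charges on the reacting atoms can be set side by side. On the substituted carbon, the charge on C1 at the transition state of the methyl member, 0.33 e, is more positive than that at the transition state of the hydrogen member, 0.22 e. On its new partner, the charge on C9 at the transition state of the methyl member, -0.22 e, is more negative than that at the transition state of the hydrogen member, -0.15 e. At the end of the step, the reaction energy in electronic energy between the minima at the two ends of the path at ωB97M-V/def2-TZVP//B3LYP-D3(BJ)/def2-SVP in the gas phase for the hydrogen member, 46.1 kcal/mol, is higher than that for the methyl member, 41.4 kcal/mol. Which charge at the transition state goes with the barrier in this pair?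

In this pair the lower barrier in electronic energy above the minimum at the reactant end of the path at ωB97M-V/def2-TZVP//B3LYP-D3(BJ)/def2-SVP in the gas phase goes with the more negative charge on N6 at the transition state.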